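Start with the frontier orbitals of the two molecules: partner A is `[CH:2]#[N+:5][S-:6]`, which bears C2, N5 and S6, and partner B is `C[C:3](C)=[N:1]CC#N`, which bears N1 and C3. The calculation places the HOMO of partner A at -6.3 eV at B3LYP-D3(BJ)/def2-SVP and the HOMO of partner B at -7.1 eV at B3LYP-D3(BJ)/def2-SVP. The empty orbitals answer with the LUMO of partner A at -0.7 eV at B3LYP-D3(BJ)/def2-SVP and the LUMO of partner B at -0.6 eV at B3LYP-D3(BJ)/def2-SVP. Which pairing of filled and empty orbital has the narrower gap? The gap from the HOMO of partner A to the LUMO of partner B at B3LYP-D3(BJ)/def2-SVP, 5.7 eV, is smaller than the gap from the HOMO of partner B to the LUMO of partner A at B3LYP-D3(BJ)/def2-SVP, 6.4 eV.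

What has to happen between these two molecules? The step as drawn is `[CH:2]#[N+:5][S-:6].C[C:3](C)=[N:1]CC#N>>C[C:3]1(C)[S:6][N:5]=[CH:2][N:1]1CC#N`. The step drawn here, read from left to right, is a 1,3-dipolar cycloaddition of a nitrile sulfide to an imine. Two bonds form, C2-N1 and S6-C3, and the product holds a five-membered ring. N1-C3 drops to a single bond, and C2-N5 goes from the triple bond of partner A to a double bond. C2 carries one hydrogen, C3 carries two methyl groups, and N1 carries a methylene group bearing a cyano group.

How long are the two new bonds at the transition state? The optimised structure has C2-N1 at 2.04 Å and S6-C3 at 2.98 Å at the transition state. For comparison, the calculation shows C2-N1 at 1.38 Å at the product end of the path and S6-C3 at 1.88 Å.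

How far has each bond come in electronic terms? The bond orders are of Wiberg's kind, in the IAO basis and the charges are IAO charges, at B3LYP-D3(BJ)/def2-SVP. The bond order of C2-N1 at the transition state, 0.33, is larger than that of S6-C3, 0.16. C2-N1 stands at 29% of its change in bond order at the transition state, and S6-C3 stands at 17% of its change in bond order. The multiple bonds of the two partners appear as C2-N5 with a bond order of 2.24 and N1-C3 with a bond order of 1.66.

Where does this place the transition state on the path? On average the two forming bonds stand at 23% of their change in bond order, and the transition state is early. How many stages does the path have? The path has a single stage.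

Which partner gives electrons on the way to this point? Partner B has given up 0.10 e of charge at the transition state, and partner A has taken up 0.10 e of charge at the transition state.

What does it cost to bend each partner into shape, and what comes back from their contact? Energies are given in free energy (harmonic, 1 atm) at PBE0-D3(BJ)/def2-TZVP//B3LYP-D3(BJ)/def2-SVP in the gas phase, unless something else is named, and a barrier is counted from the complex of the two partners. The electronic distortion energy of partner A at B3LYP-D3(BJ)/def2-SVP in the gas phase, 12.9 kcal/mol, is larger than that of partner B, 2.6 kcal/mol. The computed contact brings an electronic interaction energy of -14.6 kcal/mol between the two distorted partners at the transition state at B3LYP-D3(BJ)/def2-SVP in the gas phase.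

How high is the climb? In the calculation, the step needs a 15.6 kcal/mol barrier in free energy (harmonic, 1 atm) above the complex of the two partners at PBE0-D3(BJ)/def2-TZVP//B3LYP-D3(BJ)/def2-SVP in the gas phase.

Where does the step end? The computed path closes with a reaction energy of -33.3 kcal/mol in free energy (harmonic, 1 atm) between the minima at the two ends of the path at PBE0-D3(BJ)/def2-TZVP//B3LYP-D3(BJ)/def2-SVP in the gas phase.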